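In the step `C/[N+:2]([CH2-:3])=[CH:9]/[C:6](C)=O.C/[CH:8]=[CH:4]/C(F)(F)F>>C[N:2]1[CH2:3][C@@H:4](C(F)(F)F)[C@H:8](C)[C@@H:9]1[C:6](C)=O`, two bonds have to be made, C9-C8 and C3-C4. No bond is drawn as breaking, and C8-C4 and N2-C9 each drop to a single bond. As drawn, from left to right, this step is a 1,3-dipolar cycloaddition of an azomethine ylide to an alkene.

The dipole is `C/[N+:2]([CH2-:3])=[CH:9]/[C:6](C)=O`. N2 carries the positive formal charge and a methyl group, and it is bonded to C3 and C9. C3 is the methylene end and carries the negative formal charge. C9 bears one hydrogen and the carbonyl carbon C6, which in turn bears a methyl group. The alkene is `C/[CH:8]=[CH:4]/C(F)(F)F`, with a methyl group on C8 and the trifluoromethyl group on C4. C3 has to reach C4 and C9 has to reach C8. The product `C[C:6](=O)[C@H:9]1[C@@H:8](C)[C@H:4](C(F)(F)F)[CH2:3][N:2]1C` holds a five-membered ring and carries no formal charge. Going round that ring from N2, the atoms run C3, C4, C8, C9 and back to N2. The drawing fixes the configuration at C4, C8 and C9.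

Two conventions apply to all that comes next. What follows is electronic energy at B3LYP-D3(BJ)/def2-SVP in the gas phase, with each barrier counted from the complex of the two partners, wherever nothing else is named. Here, by bond order is meant the Wiberg bond order in the IAO basis.

The distances to look at along the path are those between C9 and C8 and between C3 and C4. 3% into the stretch of the path in which the bonds change, the electronic energy at B3LYP-D3(BJ)/def2-SVP in the gas phase stands at 2.9 kcal/mol above the complex of the two partners; C9-C8 is 2.91 Å long (bond order 0.07), C3-C4 is 2.72 Å long (0.07).

Where does the transition state lie? 40% of the stretch of the path in which the bonds change lies before the transition state. How high does it stand? The climb to it comes out as a barrier of 7.8 kcal/mol above the complex of the two partners, in electronic energy at B3LYP-D3(BJ)/def2-SVP in the gas phase. Beside it stands a barrier of 10.7 kcal/mol above the complex of the two partners, in electronic energy at ωB97M-V/def2-TZVP//B3LYP-D3(BJ)/def2-SVP in the gas phase. How far have the two forming bonds come at that point? At the transition state the two forming bonds stand, on average, at 31% of their change in bond order; under 40% counts as early and over 60% as late, so it is early; the per cent of the stretch measures something else, the place on the way. Along the path the bonds change in one stage. The transition state is exo, with the methyl group on C8 as the reference group, and s-cis, the carbonyl group on C9 having its oxygen on the same side of its bond to C9 as the double bond to N2.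

Again the atoms to look at are C9 and C8, and C3 and C4. 98% into the stretch of the path in which the bonds change, the electronic energy at B3LYP-D3(BJ)/def2-SVP in the gas phase stands at 27.2 kcal/mol below the complex of the two partners; C9-C8 is 1.72 Å long (bond order 0.87), C3-C4 is 1.57 Å long (0.95). From the point at 98% of that stretch the energy has 13.1 kcal/mol yet to fall to the minimum at the product end of the path. The step has a reaction energy that comes to -40.3 kcal/mol between the minima at the two ends of the path, in electronic energy at B3LYP-D3(BJ)/def2-SVP in the gas phase. With the geometries unchanged, a better level, ωB97M-V/def2-TZVP, gives this step a reaction energy of -48.5 kcal/mol.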